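`c1nc([NH2:5])[cH:6]o1`

Two bonds carry this step: C6-H6 breaks and N5-H6 forms. The starting material is `Nc1cocn1`, a five-membered ring holding one oxygen and one nitrogen, with an amino group on a ring carbon. With labels it reads `c1nc([NH2:5])[cH:6]o1`. N5 is the nitrogen of that amino group, and C6 is the ring carbon next door, sitting between the amino-bearing carbon and the ring oxygen. H6 is the hydrogen on C6.

The hydrogen leaves its carbon and lands on the neighbouring nitrogen. The product is `[NH3+:5]c1[c-:6]ocn1`, drawn with a positive formal charge on N5, which now carries three hydrogens, and a negative formal charge on C6, which carries none. The ring atoms stay joined as they were, and the whole reaction is `c1nc([NH2:5])[cH:6]o1>>c1nc([NH3+:5])[c-:6]o1`.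

The saddle point and the minima on either side of it were optimised at B3LYP-D3(BJ)/def2-SVP in the gas phase. The other levels are single points on those same structures. A chemist who wants to quote a barrier for this hydrogen shift has some plain questions. How high is the barrier at the level that found the geometries? What happens to that number when the energy is taken at each of the other levels? How much does the choice of level matter for this one saddle point?

A word on conventions comes before any energy: unless something else is named, an energy here is an electronic energy at B3LYP-D3(BJ)/def2-SVP in the gas phase, and a barrier is counted from the minimum at the reactant end of the path.

The shifts come before the barriers. The dispersion term is taken off while the basis set stays as it is: set against B3LYP-D3(BJ)/def2-SVP, B3LYP/def2-SVP//B3LYP-D3(BJ)/def2-SVP moves the barrier, counted from the minimum at the reactant end of the path, by 0.1 kcal/mol, which counts as about the same, both in electronic energy in the gas phase. Next in line is a single point with another name and another basis set: set against B3LYP-D3(BJ)/def2-SVP, M06-2X/def2-TZVP//B3LYP-D3(BJ)/def2-SVP moves the barrier, counted from the minimum at the reactant end of the path, by 0.3 kcal/mol, which counts as about the same, both in electronic energy in the gas phase. The remaining level completes the series: set against B3LYP-D3(BJ)/def2-SVP, ωB97M-V/def2-TZVP//B3LYP-D3(BJ)/def2-SVP moves the barrier, counted from the minimum at the reactant end of the path, by 0.4 kcal/mol, which counts as about the same, both in electronic energy in the gas phase.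

Now the barriers themselves, taken in that order of levels. For the move of H6 from C6 to N5, on the geometries optimised at B3LYP-D3(BJ)/def2-SVP, the saddle point's and those of the minima on both sides, the barrier in electronic energy above the minimum at the reactant end of the path in the gas phase comes to 80.9 kcal/mol at B3LYP-D3(BJ)/def2-SVP, 81.0 kcal/mol at B3LYP/def2-SVP, 81.3 kcal/mol at M06-2X/def2-TZVP and 80.6 kcal/mol at ωB97M-V/def2-TZVP.

What of the energy of the charge-separated product against the starting amine? At the geometry's own level the calculation finds a reaction energy in electronic energy between the minima at the two ends of the path at B3LYP-D3(BJ)/def2-SVP in the gas phase that comes to 67.5 kcal/mol. With the dispersion term left out, the result is a reaction energy in electronic energy between the minima at the two ends of the path at B3LYP/def2-SVP//B3LYP-D3(BJ)/def2-SVP in the gas phase that comes to 67.6 kcal/mol. The next single point yields a reaction energy in electronic energy between the minima at the two ends of the path at M06-2X/def2-TZVP//B3LYP-D3(BJ)/def2-SVP in the gas phase that comes to 64.4 kcal/mol. The remaining level has a reaction energy in electronic energy between the minima at the two ends of the path at ωB97M-V/def2-TZVP//B3LYP-D3(BJ)/def2-SVP in the gas phase that comes to 63.7 kcal/mol.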